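Start with what sits around the reacting atoms in `C=[CH:2][N:4](C)[CH2:3][NH:7]O`. N4 is a tertiary amine nitrogen carrying three carbon groups: a methyl group, the vinyl carbon C2 and the methylene carbon C3. C3 is a bridge between two nitrogens, N4 on one side and N7 on the other. N7 bears a hydrogen and a hydroxyl group. C2 is the inner carbon of the vinyl group and keeps its double bond to the terminal methylene end on both sides of the arrow.

The products are `C[N:4]=[CH2:3]` and `C=[CH:2][NH:7]O`. To get there, the vinyl group has to change its nitrogen. N7-C2 forms. N4-C2 breaks. C3-N7 breaks. C3-N4 rises to a double bond, and this gives the imine fragment, while the vinyl group leaves on the hydroxylamine nitrogen. The four atoms C2, N4, C3 and N7 are all that is involved, and at the saddle point the reacting atoms form a ring of four atoms.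

The saddle point and the minima on both sides of it were optimised at B3LYP-D3(BJ)/def2-SVP, and every other level is a single point on those structures. A word on conventions: what follows is electronic energy at B3LYP-D3(BJ)/def2-SVP in the gas phase wherever nothing else is named, with each barrier counted from the minimum at the reactant end of the path.

How high is the climb through this four-membered arrangement? For the geometry's own level the answer is a barrier of 74.3 kcal/mol in electronic energy above the minimum at the reactant end of the path at B3LYP-D3(BJ)/def2-SVP in the gas phase. What does the fragmentation cost overall? The two ends of the path are separated by a 22.0 kcal/mol reaction energy in electronic energy between the minima at the two ends of the path at B3LYP-D3(BJ)/def2-SVP in the gas phase.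

What is left when the dispersion term is taken away? The bare parent gives a barrier of 74.7 kcal/mol in electronic energy above the minimum at the reactant end of the path at B3LYP/def2-SVP//B3LYP-D3(BJ)/def2-SVP in the gas phase. As the calculation has it, at B3LYP-D3(BJ)/def2-SVP, in electronic energy, the D3(BJ) dispersion term moves the barrier, counted from the minimum at the reactant end of the path, by 0.4 kcal/mol, which counts as about the same. For the same level the step comes with a 19.0 kcal/mol reaction energy in electronic energy between the minima at the two ends of the path at B3LYP/def2-SVP//B3LYP-D3(BJ)/def2-SVP in the gas phase.

What do the two levels with the triple-zeta basis set say? One of them yields a barrier of 73.0 kcal/mol in electronic energy above the minimum at the reactant end of the path at M06-2X/def2-TZVP//B3LYP-D3(BJ)/def2-SVP in the gas phase. In terms of the shift, going from B3LYP-D3(BJ)/def2-SVP to M06-2X/def2-TZVP//B3LYP-D3(BJ)/def2-SVP, in electronic energy in the gas phase, lowers the barrier, counted from the minimum at the reactant end of the path, by 1.3 kcal/mol. Its value for the whole step is a 24.2 kcal/mol reaction energy in electronic energy between the minima at the two ends of the path at M06-2X/def2-TZVP//B3LYP-D3(BJ)/def2-SVP in the gas phase.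

The remaining level finds a barrier of 72.3 kcal/mol in electronic energy above the minimum at the reactant end of the path at ωB97M-V/def2-TZVP//B3LYP-D3(BJ)/def2-SVP in the gas phase, and for the step as a whole a 22.7 kcal/mol reaction energy in electronic energy between the minima at the two ends of the path at ωB97M-V/def2-TZVP//B3LYP-D3(BJ)/def2-SVP in the gas phase. Against the geometry's own level, going from B3LYP-D3(BJ)/def2-SVP to ωB97M-V/def2-TZVP//B3LYP-D3(BJ)/def2-SVP, in electronic energy in the gas phase, lowers the barrier, counted from the minimum at the reactant end of the path, by 2.0 kcal/mol.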